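`C[N:3]=[C:9]=O.[H]/N=[CH:2]\[CH:4]=N/[H]`

The ring where the bonds change has four atoms at the saddle point, N3, C9, C4 and C2, and the reaction as drawn is `C[N:3]=[C:9]=O.[H]/N=[CH:2]\[CH:4]=N/[H]>>[H]/N=[CH:2]\[N:3](C)[C:9](=O)/[CH:4]=N\[H]`. A carbon-carbon bond forms, a carbon-nitrogen bond forms, a carbon-carbon bond breaks and a carbon-nitrogen double bond becomes a single bond: this pattern the step shares with the other members of its class, steps that start from two molecules, all from a public data set, all recomputed at one level. The class takes in which changing bonds share an atom and leaves out all else in a structure; in size the members go up to 10 non-hydrogen atoms. One partner is methyl isocyanate, `C[N:3]=[C:9]=O`, a neutral open chain. N3 carries the methyl group and a double bond to C9; C9 carries a second double bond, to oxygen, and no hydrogen. The other partner is a neutral diimine, `[H]/N=[CH:2]\[CH:4]=N/[H]`. Its two carbons, C2 and C4, are joined by a single bond, and each carries one hydrogen and a double bond to its own nitrogen, which in turn carries one hydrogen. Worth noting for myself: the reacting atoms come two from each partner, N3 and C9 from the isocyanate, C2 and C4 from the diimine. C9-C4 forms, which ties the isocyanate carbon to one imine carbon. N3-C2 forms, which ties the isocyanate nitrogen to the other imine carbon. C4-C2 breaks, and N3-C9 drops to a single bond. The product, `[H]/N=[CH:4]\[C:9](=O)[N:3](C)/[CH:2]=N\[H]`, is an open chain: N3 bears the methyl carbon, C2 and C9, and C9 bears oxygen, N3 and C4. The two barriers told here count from the separated molecules; in this class two molecules meet at the saddle point; all at B3LYP-D3(BJ)/def2-SVP, geometries and harmonic frequencies too, as ideal gases at 298.15 K and 1 atm each. A Gibbs free energy of activation adds to the electronic barrier the changes in zero-point energy, thermal enthalpy and, times minus the temperature, entropy. For this step the calculation gives 68.5 kcal/mol in electronic energy and 80.0 kcal/mol in free energy: its correction is +11.5 kcal/mol. Taken alone the entropy term amounts to +13.0 kcal/mol; joining two freely moving molecules into one unit at the saddle point trades translation and rotation for vibration. Over 41 counted steps of the class: a median correction of +13.5 kcal/mol, +12.0 kcal/mol to +14.2 kcal/mol for four in five; this step's correction lies under that range. The rule to carry over: electronic barrier plus 13.5 kcal/mol gives the barrier in free energy, within 1.5 kcal/mol for at least four in five counted steps. This step's own sum, 82.0 kcal/mol, misses the computed 80.0 kcal/mol by 2.0 kcal/mol: outside the margin.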